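The bond to be made in `C[C@@H:4]([CH3:1])[Se@@:3](c1ccc(F)cc1)=[O:7]>>C[CH:4]=[CH2:1].Fc1ccc([Se:3][OH:7])cc1` is H1-O7. The bonds to be broken are H1-C1 and C4-Se3. The step drawn here, read from left to right, is a selenoxide syn elimination. The left side is a single molecule, `CC(C)[Se@](=O)c1ccc(F)cc1`, drawn with no formal charge. Its centre is Se3, which bears three groups: the oxygen O7, joined by a double bond as drawn; a benzene ring, attached through one ring carbon, with fluorine on the ring carbon para to selenium; and the isopropyl group, attached through C4. Se3 is the one stereocentre of the plain structure. C4 bears one hydrogen and two methyl groups. These two methyl groups are identical in the plain structure, and the labels single out one of them as C1, the carbon that carries H1 beside two further hydrogens. The reacting atoms form a chain: O7 is bonded to Se3, Se3 to C4, C4 to C1, and C1 to H1, four bonds in all from the oxygen to the hydrogen. The right side holds two molecules. In the alkene `[CH2:1]=[CH:4]C`, propene, C1-C4 has become a double bond; C4 bears its hydrogen and the second methyl group, and C1 is a methylene end. In `[OH:7][Se:3]c1ccc(F)cc1`, a selenenic acid, Se3 bears the fluorinated ring and a single bond to O7, and O7 bears the former H1 as a new hydroxyl group. The bond from selenium to the ring and the carbon-fluorine bond are the same on both sides. B3LYP-D3(BJ)/def2-SVP, gas phase, for energies, geometries and harmonic frequencies alike; in this class one molecule passes through the saddle point, and both barriers count from the reactant at its lowest located minimum. Vibrations keep half a quantum each even at absolute zero: the zero-point energy; its change on the way to the saddle point goes into the barrier. A correction of -3.5 kcal/mol leads from 17.9 kcal/mol in electronic energy to 14.4 kcal/mol with zero-point energy. In the 69 reactions counted for this class the median correction is -3.6 kcal/mol, four in five from -3.9 kcal/mol to -3.3 kcal/mol. Taking 3.6 kcal/mol off the electronic barrier of each of these reactions gave the one with zero-point energy to within 0.3 kcal/mol in at least four cases in five: the margin to keep. 17.9 kcal/mol less 3.6 kcal/mol leaves 14.3 kcal/mol; computed: 14.4 kcal/mol; the gap, 0.1 kcal/mol, lies inside the margin. This step's electronic barrier is better taken from ωB97M-V/def2-TZVP, which on the same geometries gives 25.8 kcal/mol.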